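`CCC[C:3]#[N+:1][S-:2].c1cncc([C:8]#[CH:6])c1>>CCC[c:3]1[n:1][s:2][cH:6][c:8]1-c1cccnc1`

`COC(=O)C[C:3]#[N+:1][S-:2].c1cncc([C:8]#[CH:6])c1>>COC(=O)C[c:3]1[n:1][s:2][cH:6][c:8]1-c1cccnc1`

As drawn, from left to right, either reaction is a 1,3-dipolar cycloaddition of a nitrile sulfide to an alkyne.

Same in both reactions: the alkyne partner, a pyridine ring with a terminal alkyne on a ring carbon that is separated from the ring nitrogen by one carbon. C8 is the alkyne carbon bonded to the pyridine ring; C6 is the terminal alkyne carbon and carries a hydrogen. The other partner is a nitrile sulfide in both: C3 triply bonded to N1, N1 bonded to S2, formal plus charge on N1, formal minus charge on S2. Two bonds form in each reaction, C3-C8 and S2-C6, so the end atoms of the dipole join the two alkyne carbons. No bond breaks. C3-N1 and C8-C6, each triple as drawn, end up as bonds inside the new ring.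

The one thing changed is the group on C3. In the propyl member it is a straight chain of three carbons. In the (methoxycarbonyl)methyl member it is a methylene carrying a methyl ester, with the ester carbonyl carbon one atom beyond that methylene. Either way, the group sits directly on C3, an atom that takes on a new bond.

Each product is an isothiazole, a five-membered ring of three carbons, one nitrogen and one sulfur. Going round it: S2, N1, C3, C8, C6, with the pyridine ring on C8, the hydrogen on C6 and the changed group on C3.

The two barriers have the same kind of zero: the separated molecules; the geometries come from B3LYP-D3(BJ)/def2-SVP for both levels; every barrier below is an electronic energy in the gas phase; which barrier is the lower is said only for gaps over 1.0 kcal/mol.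

The propyl member comes to a barrier of 11.8 kcal/mol at M06-2X/def2-TZVP, the (methoxycarbonyl)methyl member to one of 8.7 kcal/mol; between the two lies a gap of 3.1 kcal/mol, the (methoxycarbonyl)methyl member being the lower.

The propyl member's barrier stands at 10.0 kcal/mol and the (methoxycarbonyl)methyl member's at 7.1 kcal/mol at ωB97M-V/def2-TZVP; the (methoxycarbonyl)methyl member's is the lower by 2.9 kcal/mol.

Set against M06-2X/def2-TZVP, ωB97M-V/def2-TZVP moves the propyl member's barrier by -1.8 kcal/mol and the (methoxycarbonyl)methyl member's by -1.6 kcal/mol; the gap, the (methoxycarbonyl)methyl member's barrier less the propyl member's, goes from -3.1 kcal/mol to -2.9 kcal/mol: a move of 0.2 kcal/mol.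

Taking the counted pairs of the class together, 363 pairs of 281 reactions, the median size of a barrier's move is 1.9 kcal/mol, that of a gap's move 0.1 kcal/mol; 0.4 kcal/mol or less is the move of eight gaps in ten; among the 131 pairs with a called gap at M06-2X/def2-TZVP the order is the same at ωB97M-V/def2-TZVP for 108, the other way round for none and too close to call for 23; the count takes in this pair too.

Turning to a further pair of the class, carry the gap over from M06-2X/def2-TZVP to ωB97M-V/def2-TZVP unchanged and allow 0.4 kcal/mol, which covers eight cases of ten; a single barrier is another matter: its median move, 1.9 kcal/mol, is at least twice the gap's, 0.1 kcal/mol; these numbers are on the change of level alone, not on how true either level is.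

The gap of this pair moves by 0.2 kcal/mol, which lies within the 0.4 kcal/mol that covers eight cases of ten; and the order stands: the lower barrier is the (methoxycarbonyl)methyl member's at M06-2X/def2-TZVP and at ωB97M-V/def2-TZVP.

How often such an estimate holds was counted on some computed cases of the class; for further cases it may hold less often.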